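Start with what hangs on the reacting atoms in `CC(C)(C)[C@H:1]([O:3][CH:9]=[CH2:5])[CH:6]=[CH2:7]`. C1 is the busy carbon: it carries a tert-butyl group, the ether oxygen O3 and the vinyl group made of C6 and C7. On the other side of O3 sits a second vinyl unit, C9 and C5. Both chain ends, C5 and C7, are plain methylene carbons with nothing else attached. The product is the aldehyde `CC(C)(C)/[CH:1]=[CH:6]\[CH2:7][CH2:5][CH:9]=[O:3]`. To get there, C5-C7 forms and O3-C1 breaks. Around them, C9-O3 rises to a double bond, C1-C6 rises to a double bond, C5-C9 drops to a single bond and C6-C7 drops to a single bond. The six reacting atoms make up a ring of six atoms at the transition state, and its shape is a boat.

What would one expect from the drawing alone? The forecaster reasoned that cleavage at C1 gets electronic help, since a carbonyl group grows on the oxygen side and the allylic carbon with its tert-butyl group should cope with positive character. The forecaster argued that the two unsubstituted ends have easy access to each other but should get no such help. It reasoned that the breaking of the ether bond would therefore run in front of the carbon-carbon bond making. The forecaster thought that the energy released by carbonyl formation would pull the transition state toward the reactant side, and it thought that the boat shape and the large group on C1 would push it back to the middle. The forecaster judged that the boat and the substituent should add to the barrier of a simple rearrangement of this type. It pictured one pass over one transition state, and no intermediate was expected.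

Now the path itself, from the ether end. Two conventions come first: unless something else is named, an energy here is an electronic energy at B3LYP-D3(BJ)/def2-SVP in the gas phase, and a barrier is counted from the minimum at the reactant end of the path, and the bond orders are of Wiberg's kind, in the IAO basis. The place to look at the start is the gap between the two methylene ends and the ether bond at C1: at 2% of the stretch of the path in which the bonds change the electronic energy at B3LYP-D3(BJ)/def2-SVP in the gas phase is 17.8 kcal/mol above the minimum at the reactant end of the path, with C5-C7 at 2.83 Å (bond order 0.02), O3-C1 at 1.50 Å (0.85). The next thing to watch is the same pair of bonds near the top of the hill: at 51% of that stretch the energy is 32.5 kcal/mol, with C5-C7 at 2.37 Å (bond order 0.36), O3-C1 at 2.10 Å (0.27). Where is the top? The transition state lies at 45% of the stretch of the path in which the bonds change. The height of the hill comes out as a 32.9 kcal/mol barrier in electronic energy above the minimum at the reactant end of the path at B3LYP-D3(BJ)/def2-SVP in the gas phase. A second method on the same geometries gives a 40.6 kcal/mol barrier in electronic energy above the minimum at the reactant end of the path at ωB97M-V/def2-TZVP//B3LYP-D3(BJ)/def2-SVP in the gas phase. On the height, the blind forecast of 33.0 kcal/mol for the barrier in electronic energy above the minimum at the reactant end of the path at B3LYP-D3(BJ)/def2-SVP in the gas phase lies 0.1 kcal/mol over the calculated value and counts as a hit. The blind forecast that the transition state would be central holds: judged by how far the bond changes have come, the transition state is central. As to the sequence of the two bonds, the forecast that O3-C1 would change before C5-C7 along the path holds: along the path C5-C7 lags behind O3-C1. For the number of stages, the forecast that the path would run in one stage holds: the path has a single stage.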